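Which bonds change in the step `FC(F)(F)OC[C@@:5]1([Cl:4])[N:1]=[N:8]1>>FC(F)(F)OC[C:5][Cl:4].[N:1]#[N:8]`, what sits at the reacting atoms, and what barrier does the calculation give for it?

Two bonds have to be broken, C5-N1 and C5-N8, and no bond between atoms that start apart has to be made. As drawn, from left to right, this step is a loss of dinitrogen from a diazirine to a carbene.

The reactant `FC(F)(F)OC[C:5]1([Cl:4])[N:1]=[N:8]1` holds a three-membered ring of C5, N1 and N8, with N1 and N8 joined by a double bond. C5 is the one carbon of that ring, and it has four neighbours: N1, N8, Cl4 and an unlabelled methylene carbon. C5 carries no hydrogen. The methylene carbon carries an ether oxygen, and that oxygen carries a trifluoromethyl group at the end of the side chain. Each nitrogen atom is bonded to C5 and to the other nitrogen atom, and neither bears any further group.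

The two breaking bonds are the only links between the nitrogen pair and the rest of the molecule, so N1 and N8 leave as a separate molecule, `[N:1]#[N:8]`. N1-N8 rises to a triple bond in it. The other product, `FC(F)(F)OC[C:5][Cl:4]`, has no ring: C5 now bears just Cl4 and the methylene carbon. C5-Cl4 is drawn as a single bond on both sides of the arrow. The chain from the methylene carbon through the oxygen to the trifluoromethyl group is drawn the same on both sides.

On geometries from B3LYP-D3(BJ)/def2-SVP throughout: electronic energies in the gas phase, with barriers from the reactant at its lowest located minimum. From B3LYP-D3(BJ)/def2-SVP to B3LYP-D3(BJ)/def2-TZVP this step's barrier goes from 31.8 kcal/mol to 26.5 kcal/mol: by -5.3 kcal/mol. Its class, 53 steps computed alike, has a median of -4.3 kcal/mol for that change, with eight of ten from -5.3 kcal/mol to -3.4 kcal/mol: this step lies at the lower edge of that span. A next step of this class computed alike: its barrier at B3LYP-D3(BJ)/def2-SVP plus the class's median, give or take 1.0 kcal/mol, is what to expect at B3LYP-D3(BJ)/def2-TZVP: it held in eight of ten or more of these steps. For this step the sum is 27.5 kcal/mol and the barrier at B3LYP-D3(BJ)/def2-TZVP 26.5 kcal/mol: 1.0 kcal/mol apart, within the allowance; taken as it is, the barrier at B3LYP-D3(BJ)/def2-SVP misses that at B3LYP-D3(BJ)/def2-TZVP by 5.3 kcal/mol; this step is itself among the 53 steps counted.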